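The forecaster of this case could see the drawing of the step, `CO[C:4]1=[C:3](C(F)(F)F)[CH2:9][S:5](=O)(=O)[CH2:8]1>>CO[C:4]([C:3](C(F)(F)F)=[CH2:9])=[CH2:8].O=[S:5]=O`, together with the list of bonds that change. It could not see any energy, distance, bond order or charge from the calculation, so whatever it said about these quantities came from the structures alone. As drawn, from left to right, this step is a cheletropic loss of sulfur dioxide from a 3-sulfolene to a diene.

The drawing itself settles the connectivity and little else. The ring has five atoms, one of them a sulfur that bears two oxygens. C3 carries the trifluoromethyl group, C4 carries the methoxy group, and the double bond of the ring joins these two carbons. C9 links C3 to S5, and C8 links C4 to S5. C9-S5 and C8-S5 break. C9-C3 and C4-C8 rise to double bonds, and C3-C4 drops to a single bond. The products are the substituted diene and sulfur dioxide.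

The forecaster reasoned that both carbon-sulfur bonds would have to lengthen in one event. It thought that the departing fragment would be a poor leaving group in the ionic sense. The forecaster expected the two neighbouring substituents of the diene to remove some of the driving force, and it expected the release of the small fragment to help the free energy. From these considerations it arrived at its figure for the barrier. The forecaster reasoned that the substituents would act indirectly from the alkene carbons. It expected the methoxy group on C4 to stabilise partial positive character on C8 as the sulfur departed, a premise that is probably mistaken, since that group can donate through the double bond to positive charge on C9 but not on C8. The forecaster argued that this supposed stabilisation should let C8-S5 run a little ahead of C9-S5. The trifluoromethyl group on C3 should have the opposite, weaker effect at C9. The forecaster concluded that C8-S5 would be the longer of the two bonds. It judged that both bonds would be stretched to a point roughly midway along the path, and it concluded that the transition state would be central.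

The calculation can now be taken item by item, beginning with the energies. For these, unless something else is named, an energy here is a free energy (low modes after Grimme, 1 atm) at ωB97M-V/def2-TZVP on geometries from B3LYP-D3(BJ)/def2-SVP in the gas phase, and a barrier is counted from the minimum at the reactant end of the path. The step as a whole comes to a 6.1 kcal/mol reaction energy in free energy (low modes after Grimme, 1 atm) between the minima at the two ends of the path at ωB97M-V/def2-TZVP//B3LYP-D3(BJ)/def2-SVP in the gas phase. For the climb, the calculation gives a barrier of 29.9 kcal/mol in free energy (low modes after Grimme, 1 atm) above the minimum at the reactant end of the path at ωB97M-V/def2-TZVP//B3LYP-D3(BJ)/def2-SVP in the gas phase. The blind forecast of 31.0 kcal/mol for the barrier in free energy (low modes after Grimme, 1 atm) above the minimum at the reactant end of the path at ωB97M-V/def2-TZVP//B3LYP-D3(BJ)/def2-SVP in the gas phase was 1.1 kcal/mol too high, which counts as a hit.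

The step passes through a structure with a single imaginary frequency of 300i cm-1. The path runs in one stage.

The distances are best read one bond at a time. At the methylene carbon joined to the trifluoromethyl-bearing carbon, the computed path has a C9-S5 distance of 1.83 Å at the reactant end of the path and a C9-S5 distance of 2.39 Å at the transition state. The forecast of 2.30 Å for C9-S5 was 0.09 Å too short, which counts as a hit. At the methylene carbon joined to the methoxy-bearing carbon, the optimised structures have a C8-S5 distance of 1.84 Å at the reactant end of the path and a C8-S5 distance of 2.12 Å at the transition state. The forecast of 2.45 Å for C8-S5 was 0.33 Å too long. Set side by side, C9-S5 at the transition state, 2.39 Å, is longer than C8-S5, 2.12 Å. The forecast that C8-S5 would be the longer bond does not hold.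

Distances are one measure of the electronic change, and bond orders and charges are another. The charges are IAO charges and the bond orders are of Wiberg's kind, in the IAO basis, at B3LYP-D3(BJ)/def2-SVP. For the two carbon-sulfur bonds, the bond order of C8-S5 at the transition state, 0.47, is larger than that of C9-S5, 0.32. Along the carbon chain of the emerging diene, the calculation has a bond order of 1.40 for C9-C3 at the transition state, a bond order of 1.23 for C4-C8 and a bond order of 1.36 for C3-C4. On the sulfur, the computed values are a charge of 1.93 e on S5 at the reactant end of the path and a charge of 1.55 e on S5 at the transition state.

The remaining question concerns the progress of the two breaking bonds. C9-S5 has covered 58% of the way to its product bond order, and C8-S5 has covered 40% of the way to its product bond order. The forecast that C8-S5 would run a little ahead does not hold. In the motion across the saddle, of the stretching of the two breaking bonds in the imaginary mode, C9-S5 makes up 61%. On average the two breaking bonds stand at 49% of their change in bond order at the transition state. As for the position along the path, the blind forecast that the transition state would be central holds: the transition state is central.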